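`OC[C:7](/[CH:6]=[CH:4]\[CH:3]=[CH2:1])=[CH2:5]>>OC[C:7]1=[CH:6][CH:4]=[CH:3][CH2:1][CH2:5]1`

`c1ccc(O[C:7](/[CH:6]=[CH:4]\[CH:3]=[CH2:1])=[CH2:5])cc1>>c1ccc(O[C:7]2=[CH:6][CH:4]=[CH:3][CH2:1][CH2:5]2)cc1`

The two reactions shown share their class: either one, taken from left to right as drawn, is a 6 pi electrocyclic ring closure.

The single change between the two structures is the group on C7: the hydroxymethyl member carries a hydroxymethyl group there, joined through its carbon, and the phenoxy member carries a phenoxy group, joined through its oxygen. On the left-hand side of each reaction stands an open chain of six carbon atoms, running C1, C3, C4, C6, C7, C5, with double bonds at C1-C3, C4-C6 and C7-C5. On the right-hand side stands a ring. That ring has six members, all of them carbon. C1-C5 forms as the new bond and joins the two ends of the chain; no link between atoms is gone. C1-C3 drops to a single bond, C4-C6 drops to a single bond, and C7-C5 drops to a single bond. C3-C4 rises to a double bond, and C6-C7 rises to a double bond. On the left-hand side the changed group sits directly on C7, an atom whose bonds change. On the right-hand side it sits on C7 again, now a ring atom and a neighbour of C5, one end of the new bond.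

The reaction energies compared are electronic ones, from the single level B3LYP-D3(BJ)/def2-SVP; the four numbers rest on the structures optimised in the gas phase; for both members the reaction energy is taken between the reactant and the product, each at its lowest located minimum, right-hand side less left-hand side; which member has the lower, that is the more negative, reaction energy is said only for differences above 1.0 kcal/mol.

In the gas phase, -20.1 kcal/mol is computed as the reaction energy of the hydroxymethyl member, -19.0 kcal/mol as that of the phenoxy member; the difference comes to 1.1 kcal/mol, and the lower value belongs to the hydroxymethyl member.

The hydroxymethyl member has a reaction energy of -19.8 kcal/mol in a conductor-like polarizable continuum model of acetonitrile, the phenoxy member one of -18.7 kcal/mol, so that the hydroxymethyl member lies 1.1 kcal/mol lower.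

The phenoxy member's reaction energy less the hydroxymethyl member's equals the energy of an exchange on paper, in which the phenoxy member's reaction runs forwards and the hydroxymethyl member's backwards.

The step from the gas phase to the conductor-like model of acetonitrile changes the reaction energy of the hydroxymethyl member by +0.3 kcal/mol and that of the phenoxy member by +0.3 kcal/mol; the difference is +1.1 kcal/mol both times: unchanged to the tenth.

In this class, where 108 pairs of 88 reactions are counted, a reaction energy shifts by 0.4 kcal/mol in the median, a difference by 0.2 kcal/mol (sizes only); eight in ten differences change by 0.6 kcal/mol at most; a lower member can be named in the gas phase in 81 pairs: in the conductor-like model of acetonitrile the same member is lower in 73, the other in none, and the call is too close in 8; this pair was itself counted.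

For a pair of the class that was not counted, estimate the difference in the conductor-like model of acetonitrile by the one in the gas phase; eight times out of ten the two lie within 0.6 kcal/mol; in 73 of the 81 ranked pairs the lower member stays the same; one reaction energy alone shifts by 0.4 kcal/mol in the median, at least double the 0.2 kcal/mol of a difference; the counts compare one setting with the other and give no verdict on the continuum model.

In this pair the difference is the same to the tenth at both settings, within the rule's 0.6 kcal/mol; the ranking is the same both times: the hydroxymethyl member lies lower in the gas phase and in the conductor-like model of acetonitrile.

How often such an estimate holds was counted on some computed cases of the class; for further cases it may hold less often.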